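At the top of the climb, how much of each new ring bond do we actually have? We write the step out on the board: `O=[C:5]=[C:4](Cl)Cl.COC(=O)C[C:3]#[C:1]C(F)(F)F>>COC(=O)C[C:3]1=[C:1](C(F)(F)F)[C:4](Cl)(Cl)[C:5]1=O`. The step drawn here, read from left to right, is a [2+2] cycloaddition of a ketene with an alkyne to a cyclobutenone. Partner A is `O=[C:5]=[C:4](Cl)Cl`, which bears C4 and C5, and partner B is `COC(=O)C[C:3]#[C:1]C(F)(F)F`, which bears C1 and C3.

Let us read the drawing atom by atom. C5 is the carbon between the oxygen and C4, and C4 carries the two chlorines. On the other side, C1 carries the trifluoromethyl group, and C3 carries a methylene group bonded to the ester group. C4-C1 forms and C5-C3 forms. C4-C5 drops to a single bond, and C3-C1 goes from a triple bond to the ring double bond. The product has a ring of four carbons, with the ketone oxygen on one of them. So we have questions to put. Do the two new bonds grow at one pace? Which partner gives electrons? What does each partner pay in bending? How high is the pass, and where does the step end?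

We need a yardstick for the bonds: by bond order is meant the Wiberg bond order in the IAO basis, by charge the IAO charge, at B3LYP-D3(BJ)/def2-SVP. Now we go to the saddle point, where the calculation finds lengths of 2.82 Å for C4-C1 and 1.74 Å for C5-C3 at the transition state. Beside these we write C4-C1 measuring 1.51 Å at the product end of the path and C5-C3 measuring 1.50 Å. Which of the two has come further? At the transition state, C5-C3 is further along than C4-C1: the bond order of C5-C3 at the transition state, 0.53, is larger than that of C4-C1, 0.15. Along the road to the product, C4-C1 has covered 15% of the way to its product bond order at the transition state, and C5-C3 has covered 54% of the way to its product bond order. Where does that place the saddle point between the two ends? The two forming bonds have made 34% of their change in bond order on average, and this is an early transition state.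

Which way has charge moved by then? Here partner B has given up 0.18 e of charge at the transition state, and partner A has taken up 0.18 e of charge at the transition state.

Now for energies, with one convention for them: unless the sentence names something else, read every energy as free energy (low modes after Grimme, 1 atm) at ωB97M-V/def2-TZVP on geometries from B3LYP-D3(BJ)/def2-SVP in the gas phase and every barrier as measured from the separated molecules. The frontier orbitals of the two partners pair up in two ways, and the gap from the HOMO of partner B to the LUMO of partner A at B3LYP-D3(BJ)/def2-SVP, 5.3 eV, is smaller than the gap from the HOMO of partner A to the LUMO of partner B at B3LYP-D3(BJ)/def2-SVP, 6.2 eV. What does bending each partner into its saddle-point shape cost? The electronic distortion energy of partner B at B3LYP-D3(BJ)/def2-SVP in the gas phase, 9.0 kcal/mol, is smaller than that of partner A, 26.2 kcal/mol. Now the bent partners meet, and the 26.2 kcal/mol of electronic energy to distort partner A, the 9.0 kcal/mol of electronic energy to distort partner B and the electronic interaction energy of -21.8 kcal/mol between them add up to the barrier of 13.4 kcal/mol in electronic energy above the separated molecules at B3LYP-D3(BJ)/def2-SVP in the gas phase.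

How high is the pass? The calculation gives a barrier of 37.6 kcal/mol at ωB97M-V/def2-TZVP//B3LYP-D3(BJ)/def2-SVP in the gas phase, in free energy (low modes after Grimme, 1 atm), above the separated molecules. Beyond the pass lies the product, with a reaction energy of -39.7 kcal/mol at ωB97M-V/def2-TZVP//B3LYP-D3(BJ)/def2-SVP in the gas phase, in free energy (low modes after Grimme, 1 atm), between the separate, relaxed molecules of the two sides.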